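`C[C-:9]=[N+:5]=[C:4](N)[CH:1](C)[CH2:8]C`

The bond to make is C8-C9 and the bond to break is C8-C1, in this step: `C[C-:9]=[N+:5]=[C:4](N)[CH:1](C)[CH2:8]C>>C/[C:9](=[N:5]/[C:4](N)=[CH:1]\C)[CH2:8]C`. The bonds that change in this step: a carbon-carbon bond forms, a carbon-carbon bond breaks, a carbon-carbon single bond becomes a double bond and a carbon-nitrogen double bond becomes a single bond; the members of its class, steps that start from one molecule, drawn from a public data set and recomputed here, share this pattern. The class takes in which changing bonds share an atom and leaves out all else in a structure; in size the members go up to 9 non-hydrogen atoms. Both sides are open chains with the same atoms. The core of the reactant `C[C-:9]=[N+:5]=[C:4](N)[CH:1](C)[CH2:8]C` is the three-atom chain C9, N5, C4, joined by two double bonds. N5 stands in the middle with a formal positive charge and bears nothing else. C9, at one end, carries a formal negative charge and a methyl group, and it has no hydrogen. C4, at the other end, carries an amino group and is singly bonded to C1. C1 is a branch point: it holds one hydrogen, a methyl group and C8. C8 is a methylene carbon with a methyl group of its own, which makes an ethyl group on C1. In the same step C4-C1 rises to a double bond and C4-N5 drops to a single bond. The product `C/[CH:1]=[C:4](N)\[N:5]=[C:9](\C)[CH2:8]C` is neutral. C9 now bears the ethyl group beside its methyl group and its double bond to N5, C4 bears its amino group and a single bond to N5, and C1 now bears one hydrogen, a methyl group and a double bond to C4. Both barriers count from the minimum at the reactant end of the path, at B3LYP-D3(BJ)/def2-SVP in the gas phase, with geometries and harmonic frequencies of that level; in this class one molecule passes through the saddle point. The zero-point energy is the vibrational energy left at absolute zero; the saddle point's share less the starting point's is added to the electronic barrier. For this step the calculation gives 56.6 kcal/mol in electronic energy and 54.4 kcal/mol with zero-point energy: its correction is -2.2 kcal/mol. In the 35 steps counted for this class the median correction is -2.0 kcal/mol, four in five from -2.3 kcal/mol to -0.6 kcal/mol; this step's correction lies inside that range. With only the electronic barrier of a further step in hand: take off 2.0 kcal/mol, keep 1.4 kcal/mol as margin; at least four of five counted steps lay inside. Checked on this step itself: 54.6 kcal/mol from the rule, 54.4 kcal/mol from the calculation, a distance of 0.2 kcal/mol, inside the margin.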